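`[BH3-:8][NH3+:1].N#Cc1ccc([C:3](C2CC2)=[O:5])cc1>>[BH2:8][NH2:1].N#Cc1ccc([C@@H:3](C2CC2)[OH:5])cc1`

`[BH3-:8][NH3+:1].C1COC([C:3](C2CC2)=[O:5])O1>>[BH2:8][NH2:1].C1COC([C@@H:3](C2CC2)[OH:5])O1`

The pair shown is made of two reactions of a single class: from left to right as drawn, a transfer of two hydrogens from an amine borane to a carbonyl group each time.

The one change between the two drawings is the group on C3: a 4-cyanophenyl ring in the 4-cyanophenyl member, a 1,3-dioxolan-2-yl ring in the 1,3-dioxolan-2-yl member. On the left-hand side of each reaction stand two molecules: the amine borane, with a formal negative charge on boron B8 and a formal positive charge on nitrogen N1, and a ketone, whose carbonyl carbon C3 carries a cyclopropyl ring, the changed group and the carbonyl oxygen O5. On the right-hand side stand the neutral compound of B8 and N1, which lacks H1 and H8, and a secondary alcohol with its hydroxyl group on C3. In both reactions, H1-O5 is a new bond, H8-C3 is a new bond, H1-N1 breaks, B8-H8 breaks, and C3-O5 drops to a single bond. On both sides the changed group is bonded directly to C3, an atom whose bonds change. In the 4-cyanophenyl member, that bond runs to a carbon of a six-membered ring, and the cyano group sits further off, on the ring carbon para to it. In the 1,3-dioxolan-2-yl member, that bond runs to a carbon of a five-membered ring, and this carbon bears both ring oxygens, each two bonds from C3.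

Structures are not part of the comparison: reactants and products are those of B3LYP-D3(BJ)/def2-SVP, and so are the harmonic frequencies; lower means more negative or less positive, and a lower member is named only where the two differ by more than 1.0 kcal/mol; a reaction energy is, for both members, the difference between the separate, relaxed molecules of the two sides, left-hand side subtracted from right-hand side; neither the level nor the medium changes: each number is a reaction energy at B3LYP-D3(BJ)/def2-SVP in the gas phase; zero-point correction means adding, for each molecule, the energy that its harmonic vibrations keep at absolute zero.

In electronic energy, -14.4 kcal/mol is computed as the reaction energy of the 4-cyanophenyl member, -21.4 kcal/mol as that of the 1,3-dioxolan-2-yl member; the 1,3-dioxolan-2-yl member's reaction energy is the lower of the two, by 7.0 kcal/mol.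

Taken in the zero-point-corrected energy, the reaction energy is -13.6 kcal/mol in the 4-cyanophenyl member's case and -20.0 kcal/mol in the 1,3-dioxolan-2-yl member's; the two differ by 6.4 kcal/mol, with the 1,3-dioxolan-2-yl member the lower.

The difference, the 1,3-dioxolan-2-yl member's reaction energy less the 4-cyanophenyl member's, is what a formal exchange would cost or give: the 1,3-dioxolan-2-yl member's reaction forwards together with the 4-cyanophenyl member's backwards.

On going from electronic energy to the zero-point-corrected energy the reaction energy of the 4-cyanophenyl member shifts by +0.8 kcal/mol, the one of the 1,3-dioxolan-2-yl member by +1.4 kcal/mol: the difference goes from -7.0 kcal/mol to -6.4 kcal/mol, a change of 0.6 kcal/mol.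

For 271 pairs from 249 reactions of the class, 0.2 kcal/mol is the median size of a difference's change, 1.5 kcal/mol that of a reaction energy's shift; in eight pairs out of ten the change is 0.4 kcal/mol or less; for the 198 pairs that can be ranked in electronic energy, the ranking in the zero-point-corrected energy is the same in 186, reversed in none and too close to call in 12; that count includes this pair.

In the case of one more pair from this class, estimate the difference in the zero-point-corrected energy by the one in electronic energy; eight times out of ten the two lie within 0.4 kcal/mol; the lower member stays the lower in 186 of 198 pairs that can be ranked; the 0.2 kcal/mol of a difference compares with 1.5 kcal/mol for a reaction energy on its own: at least double; agreement between the two settings is counted; the accuracy of the harmonic treatment is a separate matter.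

In this pair the difference changes by 0.6 kcal/mol, outside the rule's 0.4 kcal/mol; and the 1,3-dioxolan-2-yl member keeps the lower reaction energy from electronic energy to the zero-point-corrected energy.

How often such an estimate holds was counted on some computed cases of the class; for further cases it may hold less often.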